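`CO[C:5](=O)[CH-:4][N+:3](C)(C)[CH2:6]/[CH:2]=[CH:1]/C(F)F`

Look at what sits on the reacting atoms before anything else. C4 carries the formal negative charge and the ester group, whose carbonyl carbon is C5. Its neighbour N3 carries the formal positive charge and two methyl groups. N3 also holds C6, the methylene end of an allyl chain, and at the other end of that chain C1 bears the difluoromethyl group. Here is the reaction as drawn: `CO[C:5](=O)[CH-:4][N+:3](C)(C)[CH2:6]/[CH:2]=[CH:1]/C(F)F>>CO[C:5](=O)[C@H:4]([N:3](C)C)[C@H:1](C(F)F)[CH:2]=[CH2:6]`. What changes? C1-C4 forms and C6-N3 breaks. C2-C6 rises to a double bond, and C1-C2 drops to a single bond.

The step drawn here, read from left to right, is a [2,3]-sigmatropic rearrangement of an allylic sulfonium or ammonium ylide.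

What would you expect from these structures alone? The forecaster reasoned that the ester group would stabilise the ylide and raise the barrier. It pictured a well-organised transition state that neutralises charge. It judged that these two effects would balance each other. And the overall energy change? The forecaster reasoned that losing the charge separation would release energy. It argued that trading a weak carbon-nitrogen bond for a strong carbon-carbon bond would add to that release. It expected the adjacent centres at C1 and C4 and the less substituted alkene to temper the release a little.

So how high is the barrier? Unless something else is named, an energy here is an electronic energy at ωB97M-V/def2-TZVP on geometries from B3LYP-D3(BJ)/def2-SVP in the gas phase and a barrier is counted from the minimum at the reactant end of the path. The calculation puts this saddle point at a barrier of 10.5 kcal/mol above the minimum at the reactant end of the path, in electronic energy at ωB97M-V/def2-TZVP//B3LYP-D3(BJ)/def2-SVP in the gas phase. The blind forecast of 19.0 kcal/mol for the barrier in electronic energy above the minimum at the reactant end of the path at ωB97M-V/def2-TZVP//B3LYP-D3(BJ)/def2-SVP in the gas phase proved 8.5 kcal/mol too high.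

Does the saddle point have just one barrier? Keep the geometries and change the method. On the geometries optimised at B3LYP-D3(BJ)/def2-SVP, the saddle point's and those of the minima on both sides, the barrier in electronic energy above the minimum at the reactant end of the path in the gas phase comes to 3.8 kcal/mol at B3LYP-D3(BJ)/def2-SVP, 4.3 kcal/mol at B3LYP-D3(BJ)/def2-TZVP, 9.2 kcal/mol at M06-2X/6-31G(d), 10.0 kcal/mol at M06-2X/def2-TZVP and 10.5 kcal/mol at ωB97M-V/def2-TZVP.

Now measure against the level of the geometry itself. What happens if you keep the functional and change only the basis set? Set against B3LYP-D3(BJ)/def2-SVP, B3LYP-D3(BJ)/def2-TZVP//B3LYP-D3(BJ)/def2-SVP moves the barrier, counted from the minimum at the reactant end of the path, by 0.5 kcal/mol: the two values count as about the same; both barriers are in electronic energy in the gas phase. And if you change the functional as well? Set against B3LYP-D3(BJ)/def2-SVP, M06-2X/6-31G(d)//B3LYP-D3(BJ)/def2-SVP raises the barrier, counted from the minimum at the reactant end of the path, by 5.4 kcal/mol; both barriers are in electronic energy in the gas phase. And with the other basis set for that functional? Set against B3LYP-D3(BJ)/def2-SVP, M06-2X/def2-TZVP//B3LYP-D3(BJ)/def2-SVP raises the barrier, counted from the minimum at the reactant end of the path, by 6.2 kcal/mol; both barriers are in electronic energy in the gas phase.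

Last, surround the molecule with a continuum. The barrier, counted from the minimum at the reactant end of the path, rises by 3.2 kcal/mol on the way from the gas phase into a conductor-like polarizable continuum model of acetonitrile, at B3LYP-D3(BJ)/def2-SVP, in electronic energy. The second model of that solvent is the next case: the barrier, counted from the minimum at the reactant end of the path, rises by 3.6 kcal/mol on the way from the gas phase into the SMD (solvation model based on density) continuum model of acetonitrile, at B3LYP-D3(BJ)/def2-SVP, in electronic energy. Now take the other solvent. The barrier, counted from the minimum at the reactant end of the path, rises by 1.7 kcal/mol on the way from the gas phase into a conductor-like polarizable continuum model of toluene, at B3LYP-D3(BJ)/def2-SVP, in electronic energy. Its second model completes the set: the barrier, counted from the minimum at the reactant end of the path, rises by 1.7 kcal/mol on the way from the gas phase into the SMD (solvation model based on density) continuum model of toluene, at B3LYP-D3(BJ)/def2-SVP, in electronic energy.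

Where does the step lead? The geometry's own level reports a reaction energy of -38.0 kcal/mol between the minima at the two ends of the path, in electronic energy at B3LYP-D3(BJ)/def2-SVP in the gas phase. The step shows a reaction energy of -37.2 kcal/mol between the minima at the two ends of the path, in electronic energy at ωB97M-V/def2-TZVP//B3LYP-D3(BJ)/def2-SVP in the gas phase. The blind forecast of -35.0 kcal/mol for the reaction energy in electronic energy between the minima at the two ends of the path at ωB97M-V/def2-TZVP//B3LYP-D3(BJ)/def2-SVP in the gas phase proved 2.2 kcal/mol too high.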